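Bonds to account for, by atom label, in `C1C[C:1](=[O+:7][O-:9])C1.C1CC1C[SH:5]>>C1C[C:1]([O:7][OH:9])([S:5]CC2CC2)C1`: C1-S5 and O9-H5 are new, and S5-H5 is gone.

As drawn, from left to right, this step is an addition of the S-H bond of a single thiol molecule across a carbonyl oxide, computed in the gas phase.

On the left, the carbonyl oxide is `[O-:9][O+:7]=[C:1]1CCC1`, built on a four-membered carbon ring. Its reacting carbon, C1, is flanked by two methylene groups and is double-bonded to O7. O7 carries a formal plus charge and is bonded to the terminal oxygen O9, which carries a formal minus charge. The thiol partner is `[SH:5]CC1CC1`, and its three-membered carbon ring is attached to a methylene group. That methylene carbon is bonded to S5, which also holds H5.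

On the right stands one neutral molecule, `[OH:9][O:7][C:1]1([S:5]CC2CC2)CCC1`. C1-O7 drops to a single bond, and O7 and O9 have lost their formal charges. C1 now holds four single bonds: two to its methylene neighbours, one to O7 and one to S5. H5 passes from S5 to O9, and the oxygen chain on C1 ends as a hydroperoxide group. S5 is now a sulfide sulfur, bonded to C1 and to the methylene carbon of the cyclopropylmethyl group.

The comparison is of electronic energies in the gas phase; the geometries come from B3LYP-D3(BJ)/def2-SVP and stay the same at both levels; reaction energies are differences between the separate, relaxed molecules of the two sides.

This step's reaction energy is -41.6 kcal/mol at B3LYP/def2-SVP and -49.7 kcal/mol at B3LYP-D3(BJ)/def2-SVP, a shift of -8.1 kcal/mol.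

Among the 92 steps counted for this class, the same change of level shifts the reaction energy by -8.5 kcal/mol in the median, by -9.9 kcal/mol to -7.4 kcal/mol in eight of ten; not among those counted, this step lies inside that span.

For a further step of this class, the reaction energy at B3LYP-D3(BJ)/def2-SVP is estimated as the one at B3LYP/def2-SVP less 8.5 kcal/mol, allowing 1.4 kcal/mol, that span's farthest reach from its median; the margin tells how well the one level can stand in for the other in this class, not how accurate either is.

For this step the rule yields -41.6 kcal/mol less 8.5 kcal/mol, that is -50.1 kcal/mol; the calculation at B3LYP-D3(BJ)/def2-SVP has -49.7 kcal/mol; the two values lie 0.4 kcal/mol apart, inside the margin; if the 8.5 kcal/mol is left out, the gap comes to 8.1 kcal/mol.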